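`C=CC[N:1]=[N+:3]=[N-:5].FC(F)(F)OC[C:4]#[CH:7]>>C=CC[n:1]1[n:3][n:5][c:4](COC(F)(F)F)[cH:7]1`

`C=CC[N:1]=[N+:3]=[N-:5].CCOC[C:4]#[CH:7]>>C=CC[n:1]1[n:3][n:5][c:4](COCC)[cH:7]1`

Read from left to right, both reactions drawn here are of one class: each is a 1,3-dipolar cycloaddition of an azide to an alkyne.

Same in both the trifluoromethoxy member and the ethoxy member: the azide is allyl azide, a chain of N1, N3 and N5 with the allyl group on N1. The carbon-carbon double bond of that allyl group stays untouched in the drawing. Also shared is the terminal alkyne, with its triple bond C4-C7: C7 carries a hydrogen and C4 carries a methylene group. In each reaction, N1-C7 forms and N5-C4 forms, and these two new bonds close the ring. No drawn bond breaks; N1-N3, N3-N5 and C7-C4 remain as bonds of the ring.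

The one group that differs hangs on that methylene carbon: a trifluoromethoxy group in the trifluoromethoxy member, an ethoxy group in the ethoxy member. It sits on no reacting atom. Its oxygen is bound to the methylene carbon, and that carbon is bound to C4, a reacting atom. Each product is a triazole, a five-membered aromatic ring of N1, N3, N5, C4 and C7. The allyl group stays on N1, the hydrogen on C7, and the methylene carbon with its varied group on C4.

At 1.0 kcal/mol or less a gap counts as too close to call; each structure is the one optimised at B3LYP-D3(BJ)/def2-SVP, whatever the level of its energy; either member's barrier starts from the separated molecules; the barriers are given in electronic energy, in the gas phase.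

At B3LYP-D3(BJ)/def2-SVP, the trifluoromethoxy member has a barrier of 10.8 kcal/mol and the ethoxy member one of 13.0 kcal/mol; between the two lies a gap of 2.2 kcal/mol, the trifluoromethoxy member being the lower.

The trifluoromethoxy member comes to a barrier of 15.0 kcal/mol at B3LYP-D3(BJ)/def2-TZVP, the ethoxy member to one of 17.3 kcal/mol; the gap is 2.3 kcal/mol, and the lower barrier is the trifluoromethoxy member's.

The barriers move by +4.2 kcal/mol for the trifluoromethoxy member and by +4.3 kcal/mol for the ethoxy member between B3LYP-D3(BJ)/def2-SVP and B3LYP-D3(BJ)/def2-TZVP; with its sign, as the ethoxy member's barrier less the trifluoromethoxy member's, the gap reads +2.2 kcal/mol and then +2.3 kcal/mol: a move of 0.1 kcal/mol.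

Across 510 counted pairs of 385 reactions in this class, a barrier's move has a median size of 3.9 kcal/mol, a gap's move one of 0.3 kcal/mol, and eight of ten gaps move by no more than 0.7 kcal/mol; the order that is called at B3LYP-D3(BJ)/def2-SVP, in 267 pairs, stands at B3LYP-D3(BJ)/def2-TZVP in 217, is turned round in 1 and is too close to call in 49; the count takes in this pair too.

Where a further pair of the class comes in, the gap at B3LYP-D3(BJ)/def2-SVP carries over to B3LYP-D3(BJ)/def2-TZVP as it is, within 0.7 kcal/mol in eight cases of ten; a single barrier is another matter: its median move, 3.9 kcal/mol, is at least twice the gap's, 0.3 kcal/mol; what is counted is what the change of level does to a pair's gap, not the error of either level.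

This pair's gap moves by 0.1 kcal/mol, within the allowance of 0.7 kcal/mol; the trifluoromethoxy member has the lower barrier at B3LYP-D3(BJ)/def2-SVP and at B3LYP-D3(BJ)/def2-TZVP alike: the order holds.

How often such an estimate holds was counted on some computed cases of the class; for further cases it may hold less often.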